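`CC[S@@:3]([S:1][CH2:8]C)=[O:2]`

Straight off the drawing: S3 carries an ethyl group, a doubly bonded oxygen O2 and the sulfur S1, and S1 is bonded to C8, which bears a methyl group, H8 and one further hydrogen. The reaction as drawn is `CC[S@@:3]([S:1][CH2:8]C)=[O:2]>>C[CH:8]=[S:1].CC[S:3][OH:2]`.

The step drawn here, read from left to right, is a syn elimination of a thiosulfinate over five centres, giving a thiocarbonyl compound and a sulfenic acid.

The left side is one molecule, the thiosulfinate `C[CH2:8][S:1][S@@:3](=[O:2])CC`, drawn with S3 as a stereocentre. The right side is two molecules. The thiocarbonyl compound `C[CH:8]=[S:1]` has the methyl group and one hydrogen on C8. The sulfenic acid `CC[S:3][OH:2]` has the ethyl group and O2 on S3, with the former H8 on O2. The five centres are O2, S3, S1, C8 and H8. H8 passes from C8 to O2: H8-O2 forms and H8-C8 breaks. S1-S3 breaks as well. C8-S1 rises to a double bond, and S3-O2 drops to a single bond.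

All energies are electronic energies in the gas phase; both levels are run on one set of geometries, from B3LYP-D3(BJ)/def2-SVP; each reaction energy is taken between the separate, relaxed molecules of the two sides.

This step's reaction energy reads 9.6 kcal/mol at B3LYP/def2-SVP and 16.4 kcal/mol at B3LYP-D3(BJ)/def2-SVP, a shift of +6.8 kcal/mol.

Among the 83 steps counted for this class, the shift has its median at +7.3 kcal/mol; +6.1 kcal/mol to +8.6 kcal/mol holds eight of ten; this step, one of those counted, lies inside that span.

With a further step of this class in hand, the class's rule gives its reaction energy at B3LYP-D3(BJ)/def2-SVP as the one at B3LYP/def2-SVP plus 7.3 kcal/mol; the margin is 1.3 kcal/mol, as far as that span reaches from the median; what the margin covers is the shift's spread among the counted steps, not the error of either level.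

On this step: 9.6 kcal/mol plus 7.3 kcal/mol gives 16.9 kcal/mol; the value computed at B3LYP-D3(BJ)/def2-SVP is 16.4 kcal/mol, 0.5 kcal/mol away, inside the margin.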